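Notes to self on a pair that differs in one group. Both reactions use `[CH:3]1=[CH:6]OCC1`, a five-membered ring with one oxygen, and C6 is the ring carbon bonded to that oxygen. The other partner is `[CH2:9]=[C:1]([CH:4]=[O:5])CC` in the ethyl member and `[CH2:9]=[C:1](Cl)[CH:4]=[O:5]` in the chloro member. In each, C9 is the methylene end, C1 the carbon in the middle, C4 the aldehyde carbon and O5 its oxygen. Two bonds form: C9-C3 and O5-C6. C3-C6 drops to a single bond, C1-C4 rises to a double bond, and C9-C1 and C4-O5 drop to single bonds.

The one change is the group on C1, ethyl or chloro. That atom forms no new bond, and it sits between C9 and C4.

The forecaster reasoned that chloro on C1 would pull electron density from the conjugated carbonyl and lower the acceptor orbital. It expected ethyl to raise that orbital by mild donation. The forecaster concluded that the chloro member should have the lower barrier. It expected the gap to stay moderate because C1 is not a bond-forming atom.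

What follows is electronic energy at ωB97M-V/def2-TZVP on geometries from B3LYP-D3(BJ)/def2-SVP in the gas phase wherever nothing else is named, with each barrier counted from the separated molecules. The blind forecast that the chloro member would have the lower barrier holds: the barrier in electronic energy above the separated molecules at ωB97M-V/def2-TZVP//B3LYP-D3(BJ)/def2-SVP in the gas phase for the chloro member, 14.6 kcal/mol, is lower than that for the ethyl member, 21.2 kcal/mol. As to the size of the gap, the blind forecast of 2.5 kcal/mol for the gap by which the chloro member would lie below the other, both barriers taken in electronic energy above the separated molecules at ωB97M-V/def2-TZVP//B3LYP-D3(BJ)/def2-SVP in the gas phase, came out 4.1 kcal/mol too small. Member to member, the barrier in electronic energy above the separated molecules at ωB97M-V/def2-TZVP//B3LYP-D3(BJ)/def2-SVP in the gas phase of the chloro member lies 6.6 kcal/mol below that of the ethyl member. Alongside, the barrier in electronic energy above the separated molecules at B3LYP-D3(BJ)/def2-SVP in the gas phase for the chloro member, 6.5 kcal/mol, is lower than that for the ethyl member, 13.8 kcal/mol.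

Now the transition states. Bond orders are Wiberg bond orders in the IAO basis and charges are IAO charges, at B3LYP-D3(BJ)/def2-SVP. The group stands on C1, bonded to C9. The next bond to ask about is C9-C3. The ethyl member shows a C9-C3 distance of 1.99 Å at the transition state of the ethyl member, and the chloro member shows a C9-C3 distance of 1.96 Å at the transition state of the chloro member. Then the other forming bond, at the aldehyde oxygen: O5-C6 at the transition state of the chloro member, 2.53 Å, is longer than that bond at the transition state of the ethyl member, 2.39 Å. Bond by bond inside each member, at the transition state of the ethyl member, O5-C6 is less advanced than C9-C3, and C9-C3 is further along than O5-C6 at the transition state of the chloro member. On the position along the path, the transition state is early in both members. For the four atoms of the forming bonds, the two members are about the same in the charge on C9, the charge on O5, the charge on C3 and the charge on C6, all at the transition state.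

The step ends at `CCC1=CO[C@H]2OCC[C@H]2C1` for ethyl and `ClC1=CO[C@@H]2OCC[C@@H]2C1` for chloro. At that end, the reaction energy in electronic energy between the separate, relaxed molecules of the two sides at ωB97M-V/def2-TZVP//B3LYP-D3(BJ)/def2-SVP in the gas phase for the ethyl member, -32.8 kcal/mol, is higher than that for the chloro member, -36.1 kcal/mol.

Does the O5-C6 distance at the transition state go along with the barrier here?

In this pair the lower barrier in electronic energy above the separated molecules at ωB97M-V/def2-TZVP//B3LYP-D3(BJ)/def2-SVP in the gas phase goes with the longer O5-C6 distance at the transition state.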